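`c1cc(-c2ccoc2)[n:2][c:1]([N:6]=[N+:7]=[N-:8])c1>>c1cc(-c2ccoc2)[n:2]2[n:8][n:7][n:6][c:1]2c1`

`Fc1ccc[c:1]([N:6]=[N+:7]=[N-:8])[n:2]1>>Fc1ccc[c:1]2[n:6][n:7][n:8][n:2]12`

One class holds both reactions shown: taken from left to right as drawn, either one is an azide-tetrazole ring closure.

Same core in both reactions: a pyridine ring whose nitrogen is N2, with C1 beside it carrying an open azide chain, N6 on C1, then N7, then N8 at the free end. That is the left-hand side for the 3-furyl member and for the fluoro member alike. Right-hand side of each: a fused bicycle, a tetrazole ring sharing an edge with the six-membered ring. New bond to note: N2-N8, where the end nitrogen of the chain closes onto the ring nitrogen. Nothing is gone from the connectivity as drawn; what disappears is the pair of formal charges, plus on N7 and minus on N8. The changed group sits on the other ring carbon bonded to N2. In the 3-furyl member that carbon carries a furan ring, joined through one of its carbons; in the fluoro member it carries a single fluorine atom. Position of the group on the left-hand side: on a neighbour of N2, one atom off the reacting atoms. On the right-hand side it keeps that carbon, which is now bonded to the fusion nitrogen N2, the atom that holds N8.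

Reaction energies are ranked with their signs, the more negative being the lower, and not ranked at 1.0 kcal/mol or less apart; the reaction energies compared are electronic ones, from the single level B3LYP-D3(BJ)/def2-SVP; one definition serves both members: right-hand side less left-hand side, taken between the reactant and the product, each at its lowest located minimum; structures are not part of the comparison: reactants and products are the gas-phase ones in both media.

For the reaction energy in the gas phase the calculation returns 0.0 kcal/mol for the 3-furyl member and 10.7 kcal/mol for the fluoro member, so that the 3-furyl member lies 10.7 kcal/mol lower.

The 3-furyl member's reaction energy in a conductor-like polarizable continuum model of toluene amounts to -2.3 kcal/mol, the fluoro member's to 7.9 kcal/mol: a difference of 10.2 kcal/mol, and the 3-furyl member lies lower.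

Run the fluoro member's reaction forwards and the 3-furyl member's backwards, on paper: the energy of that exchange is the fluoro member's reaction energy less the 3-furyl member's.

The step from the gas phase to the conductor-like model of toluene changes the reaction energy of the 3-furyl member by -2.3 kcal/mol and that of the fluoro member by -2.8 kcal/mol; with its sign, the difference is +10.7 kcal/mol before and +10.2 kcal/mol after the change, 0.5 kcal/mol apart.

From 176 reactions of this class 217 pairs were formed and counted: this change of medium shifts a reaction energy by 3.1 kcal/mol and the difference within a pair by 0.2 kcal/mol, median sizes; in eight pairs out of ten the difference changes by at most 0.4 kcal/mol; a lower member can be named in the gas phase in 57 pairs: in the conductor-like model of toluene the same member is lower in 47, the other in none, and the call is too close in 10; that count includes this pair.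

If the pair is a new one of this class, the difference in the conductor-like model of toluene can be put equal to the one in the gas phase, a rule that is off by 0.4 kcal/mol or less eight times out of ten; the ranking is kept in 47 of 57 ranked pairs; single reaction energies are shifted at least twice as much, 3.1 kcal/mol against 0.2 kcal/mol in the median; agreement between the two settings is counted; the accuracy of the continuum model is a separate matter.

This pair: a change of 0.5 kcal/mol in the difference, outside the 0.4 kcal/mol that covers eight pairs in ten; and the 3-furyl member keeps the lower reaction energy from the gas phase to the conductor-like model of toluene.

How often such an estimate holds was counted on some computed cases of the class; for further cases it may hold less often.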